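`C=[C:9](/[N:7]=[N:1]/C)[OH:5]`

Student: If I swap the methyl group on N1 for an amino group, what happens to the barrier of this hydroxyl shift, and what does the transition state look like in each case?

Tutor: Begin with the drawings. The methyl member starts as `C=[C:9](/[N:7]=[N:1]/C)[OH:5]` and ends as `C=[C:9]=[N:7][N:1](C)[OH:5]`; the amino member starts as `C=[C:9](/[N:7]=[N:1]/N)[OH:5]` and ends as `C=[C:9]=[N:7][N:1](N)[OH:5]`. C9 carries the hydroxyl oxygen O5 and a methylene end, and it is joined through N7 to N1. In the step O5-N1 forms and C9-O5 breaks, and the reacting atoms C9, N7, N1 and O5 make up a ring of four atoms at the transition state. The group that is changed stands directly on N1, the atom that receives the oxygen.

A forecaster who saw only the structures reasoned as follows. The forecaster argued that the lone pair of the amino group conjugates into the nitrogen-nitrogen double bond of the reactant and stabilises it. It reasoned that this stabilisation would have to be given up on the way to the transition state, while a methyl group would have little of it to give up. The forecaster also thought that the amino group would leave N1 a poorer place for the arriving oxygen, with repulsion expected between the lone pairs. From both arguments it expected the methyl member to have the lower barrier, with a gap of moderate size.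

A word on conventions: what follows is electronic energy at ωB97M-V/def2-TZVP on geometries from B3LYP-D3(BJ)/def2-SVP in the gas phase wherever nothing else is named, with each barrier counted from the minimum at the reactant end of the path. On the order of the two members, the blind forecast that the methyl member would have the lower barrier does not hold: the barrier in electronic energy above the minimum at the reactant end of the path at ωB97M-V/def2-TZVP//B3LYP-D3(BJ)/def2-SVP in the gas phase for the amino member, 84.0 kcal/mol, is lower than that for the methyl member, 89.2 kcal/mol. As for the size of the gap, the blind forecast of 3.0 kcal/mol for the gap by which the methyl member would lie below the other, both barriers taken in electronic energy above the minimum at the reactant end of the path at ωB97M-V/def2-TZVP//B3LYP-D3(BJ)/def2-SVP in the gas phase, came out 8.2 kcal/mol too large. Going from one member to the other, the barrier in electronic energy above the minimum at the reactant end of the path at ωB97M-V/def2-TZVP//B3LYP-D3(BJ)/def2-SVP in the gas phase of the amino member lies 5.2 kcal/mol below that of the methyl member.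

Now the transition states, bond by bond. The changed group stands on N1. The bond to ask about is O5-N1, and in the optimised structures O5-N1 at the transition state of the methyl member, 1.77 Å, is shorter than that bond at the transition state of the amino member, 1.90 Å. For the bond at the other end of the migrating oxygen, C9-O5 at the transition state of the amino member, 1.96 Å, is longer than that bond at the transition state of the methyl member, 1.76 Å. Lengths are one measure and bond orders another; the bond orders are of Wiberg's kind, in the IAO basis, at B3LYP-D3(BJ)/def2-SVP. By that measure the share of its change in bond order that O5-N1 has made at the transition state of the amino member, 54%, is smaller than that at the transition state of the methyl member, 66%. For the bond to carbon, the share of its change in bond order that C9-O5 has made at the transition state of the methyl member, 52%, is smaller than that at the transition state of the amino member, 67%. On the position along the path, the transition state of the methyl member is central, and the transition state of the amino member is late. Where the step ends is also computed: the reaction energy in electronic energy between the minima at the two ends of the path at ωB97M-V/def2-TZVP//B3LYP-D3(BJ)/def2-SVP in the gas phase for the methyl member, 39.9 kcal/mol, is lower than that for the amino member, 52.6 kcal/mol.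

How does the O5-N1 distance at the transition state go with the barrier in this pair?

In this pair the lower barrier in electronic energy above the minimum at the reactant end of the path at ωB97M-V/def2-TZVP//B3LYP-D3(BJ)/def2-SVP in the gas phase goes with the longer O5-N1 distance at the transition state.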